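Every bond stays in place on both sides of this step, along with the benzimidazole ring and its propyl chain and the cinnamoyl chain and its phenyl ring. Start and end share a single drawing: `c1cc(/[CH:2]=[CH:6]/[C:5](=[O:1])[NH:7][c:4]2nc3c(cccc3)n2CCC)ccc1`

What happens here is a rotation about the carbon-nitrogen bond in an N-aryl amide. The axis is C5-N7, the bond between carbonyl carbon C5 and amide nitrogen N7. The side of O1 is held by H7 at the start and by C4 at the end. Behind both geometries and energies stands OrbMol v2, a neural network potential.

The forecaster worked blind, with the drawing, the kind of step and a note on the starting form before it, and no number. It read the start as the less favoured cis-type amide, with C4 pressed against the vinyl carbon C6 between the benzimidazole and the cinnamoyl chain. It took the end for the usual trans-type secondary amide, where the ring could stay nearly coplanar with its propyl-bearing nitrogen side turned toward O1, which spared O1 the lone pair of the other ring nitrogen and offered a weak contact from the propyl methylene. It therefore placed the end downhill, offset a little by crowding from the propyl group. It traced the barrier to the lost overlap between the lone pair on N7 and the carbonyl, and it judged that overlap cheaper to lose than in a simple amide, as N7 also donated into the amidine-like C4 of the electron-poor ring, the cinnamoyl chain made the carbonyl a weaker acceptor, and the crowded start already stood raised in energy. At the saddle it put the lone pair out of conjugation with C5 and had the axis stretch, with donation into the ring persisting without shortening that bond.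

OrbMol v2 approximates ωB97M-V/def2-TZVPD. The profile joins start and end through a saddle point. The scale is gas-phase electronic energy, from the starting minimum, where nothing else is named. The computation gives a saddle point 9.5 kcal/mol above the start in electronic energy. The path started from a single initial conformer. The guess for the barrier in electronic energy, 12.5 kcal/mol, lay 3.0 kcal/mol too high. The calculation also returns 9.3 kcal/mol as the free energy of activation at 298 K and one atmosphere (low modes treated after Grimme). The end lies 2.8 kcal/mol below the start in electronic energy. For end minus start in electronic energy the forecast stood at -4.0 kcal/mol, 1.2 kcal/mol too low. In free energy at 298 K the end lies at -2.6 kcal/mol against the start. The profile also holds a return barrier of 12.3 kcal/mol in electronic energy.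

At the start C5-N7 is 1.39 Å, at the saddle point 1.46 Å, at the end 1.38 Å. For the axis at the transition state the guess came to 1.43 Å, 0.03 Å too short. C5-O1 passes from 1.21 Å at the start to 1.20 Å at the saddle and to 1.21 Å at the end. C5-C6 goes from 1.48 Å at the start to 1.47 Å at the saddle and to 1.48 Å at the end. C4-N7 turns as well on the way. The torsion O1-C5-N7-H7 runs from about 0° at the start to 79° at the transition state and to about -155° at the end. The dihedral angle O1-C5-N7-C4 goes from about -155° through -56° at the transition state to about -10°. At the saddle point both groups on N7 lean toward O1, one on each face of the carbonyl plane. The twist about C5-C6 (zero when flat) reads about 10° at the transition state, against about 20° at the start and about 20° at the end. The total of the bond angles around N7 goes from 354° at the start to about 345° in the transition state and to 352° at the end. Just one of the two paths over the top was followed.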